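How high is the barrier here? I turn to the drawing.

`Cc1cccc(S(=O)(=O)[C@@H]2CCCCC[C:1]2=[O:3])c1C.[RuH:5]<-1<-2<-3<-4<-5<-6(<-[c]7([cH]1[c]5(C)[cH]4[c]3([cH]72)C)C)[O]CC[NH:6]6C>>Cc1cccc(S(=O)(=O)[C@@H]2CCCCC[C@H:1]2[OH:3])c1C.[Ru:5]<-1<-2<-3<-4<-56([N:6](C)CC[O]6)<-[cH]6[c]1([cH]2[c]5(C)[cH]3[c]46C)C`

The ketone is a dimethylphenyl sulfonyl cycloheptanone, with C1 as its carbonyl carbon and O3 as its oxygen. The ring carbon next to C1 carries the sulfonyl group. The partner is a ruthenium complex. Both energies and geometries were produced by OrbMol v2, a neural network potential. I take the metal first. Arrows in the drawing mark atoms through which ligands lend electrons to the metal, and neighbouring carbons with arrows are held side-on as one unit. At the start Ru5 holds mesitylene and an amino alkoxide. Ru5 also carries the hydride H5, and N6 carries H6 and a methyl group. As drawn, the step is a transfer of two hydrogens, one from ruthenium and one from nitrogen, to a carbonyl group. The end form holds the alcohol on the same seven-membered ring, beside a ruthenium complex with N6 still carrying its methyl group. The two molecules make up a single complex at the start and at the end. As drawn, C1-H5 and O3-H6 form, and Ru5-H5 and N6-H6 break.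

The forecaster had the drawing, the kind of step, the method and a note on the starting form, and no number. It judged the hydride on Ru5 strongly hydridic, in an electron-rich neutral complex fed by the methyl groups of the mesitylene ring and by the alkoxide oxygen, and it reasoned that coordination made the proton on N6 acidic. The forecaster expected a concerted but asynchronous transfer through a six-membered ring with C1 and O3, with H5 moving well ahead and H6 handed over late. It reasoned that the sulfonyl group made C1 more electrophilic, which favoured a low barrier and an early saddle point, while it judged that the aryl sulfonyl group and the seven-membered ring crowded the approach a little and that the carbonyl had to pyramidalise. It presumed a start already held by a hydrogen bond from H6 to O3, and it reasoned that this deep hold kept the barrier from being negligible, though no metal-ligand bond had to break first. It also expected the alkoxide to stabilise the electron-poor metal left as the hydride departed. At the transition state it expected C1-H5 still clearly stretched and Ru5-H5 stretched only a little.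

Then the calculation. OrbMol v2 was fitted to ωB97M-V/def2-TZVPD; a small network taught at that level on like steps corrected the electronic energies. Electronic energies contain no zero-point energy, and a hydrogen moves in this step. Counting starts at the starting form, with gas-phase electronic energy. The answer is a barrier that comes to 17.6 kcal/mol. Just one starting arrangement and conformer of the partners was followed. End minus start is -0.6 kcal/mol, too little to call one the lower. For the barrier the forecast was 8.0 kcal/mol, 9.6 kcal/mol too low.

I turn to the moving hydrogens. At the saddle point C1-H5 stands at 1.46 Å. For C1-H5 at the transition state the forecast came to 1.60 Å, 0.14 Å too long. Ru5-H5 stands at 1.77 Å at the saddle point. The guess of 1.73 Å for Ru5-H5 in the transition state ended up 0.04 Å too short. N6-H6 reads 1.04 Å at the saddle, and O3-H6 is 1.70 Å in the transition structure. The saddle point belongs to the move of the hydride, with the proton still on nitrogen. I check the frame around them. O3-C1 comes to 1.27 Å at the saddle point. Ru5-N6 measures 2.17 Å in the transition state. The angle Ru5-H5-C1 is 146° at the saddle, and the angle N6-H6-O3 measures 162° at the saddle. No bond lengths are given for the start and the end, as too few were checked. The path runs through to the alcohol, and it is less sure that no ion pair, with the hydride alone moved, lies on the way behind a saddle point of its own.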